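The diene `Cl[C:8]1=[CH:4]C[CH:3]=[CH:2]1` carries chlorine on C8, an inner carbon that is bonded to the terminus C4 and to C2. C3, the other terminus, is bonded to C2, and a methylene carbon joins C3 to C4 and closes the five-membered ring. The dienophile `COC(OC)/[CH:9]=[N:1]/C` has its carbon-nitrogen double bond between C9 and N1. C9 bears the dimethoxymethyl group, and N1 bears a methyl group.

Two bonds must form between these molecules, and the two ends of the dienophile can meet the two termini of the diene in two ways. In the meta sense, drawn here for the endo case as `Cl[C:8]1=[CH:4]C[CH:3]=[CH:2]1.COC(OC)/[CH:9]=[N:1]/C>>COC(OC)[C@@H:9]1[C@H:4]2C[C@H:3]([CH:2]=[C:8]2Cl)[N:1]1C`, C4-C9 and C3-N1 form. In the para sense, drawn as `Cl[C:8]1=[CH:4]C[CH:3]=[CH:2]1.COC(OC)/[CH:9]=[N:1]/C>>COC(OC)[C@H:9]1[C@@H:3]2C[C@@H:4]([C:8](Cl)=[CH:2]2)[N:1]1C`, C3-C9 and C4-N1 form. Either way, C2-C8 rises to a double bond, C4-C8 drops to a single bond, C2-C3 drops to a single bond, and C9-N1 drops to a single bond. The reference group for endo and exo is the dimethoxymethyl group, and each sense comes in both forms. The four paths are therefore named endo meta, endo para, exo para and exo meta. At each transition state the reacting atoms form a ring of six atoms.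

The forecaster reasoned that the saturated dimethoxymethyl group would offer the diene nothing electronically in an endo path. It expected that the group would be in the way of the methylene bridge and the ring carbons there, but it was mistaken about the bridge, which lies beside the group only in an exo path. The forecaster expected that both exo paths would lie below both endo paths. The forecaster reasoned that chlorine on C8 would act as a weak pi donor and would enlarge the frontier coefficient on C4. It reasoned that C9 would be the electrophilic end of the dienophile, and that pairing C4 with C9 would join the better-coupled ends. The forecaster thought that the meta paths would also set the dimethoxymethyl group beside the chlorine-bearing carbon and would lose part of this advantage. It judged that the regiochemical preference should be smaller than the exo preference. The forecaster expected that exo meta would come lowest, with exo para next, then endo meta, and endo para highest.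

Energies are given in electronic energy at ωB97M-V/def2-TZVP//B3LYP-D3(BJ)/def2-SVP in the gas phase and a barrier is counted from the separated molecules, unless something else is named. For the ordering of the paths, the blind forecast that the barriers would rise in the order the exo meta path, the exo para path, the endo meta path and the endo para path holds as far as the calculation tells them apart: in rising order of the barrier in electronic energy above the separated molecules at ωB97M-V/def2-TZVP//B3LYP-D3(BJ)/def2-SVP in the gas phase: the exo para path, 22.2 kcal/mol, and the exo meta path, 22.5 kcal/mol, and the endo meta path, 23.1 kcal/mol, about the same; the endo para path, 24.3 kcal/mol.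

What do the saddle points look like? By bond order is meant the Wiberg bond order in the IAO basis, by charge the IAO charge, at B3LYP-D3(BJ)/def2-SVP. Among the endo structures, the calculation finds lengths of 2.08 Å for C4-C9 and 2.17 Å for C3-N1 at the transition state of the endo meta path, and lengths of 2.09 Å for C3-C9 and 2.14 Å for C4-N1 at the transition state of the endo para path. The exo structures have lengths of 2.14 Å for C3-C9 and 2.12 Å for C4-N1 at the transition state of the exo para path, and lengths of 2.08 Å for C4-C9 and 2.14 Å for C3-N1 at the transition state of the exo meta path. C3-C9 and C4-N1 are about equally far along at the transition state of the exo para path. Along the reaction coordinate, the transition state is central in all four paths.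

The nitrogen atom can be compared across the series. The endo structures carry a charge of -0.30 e on N1 at the transition state of the endo meta path, and a charge of -0.29 e on N1 at the transition state of the endo para path. The exo structures carry a charge of -0.28 e on N1 at the transition state of the exo para path, and a charge of -0.31 e on N1 at the transition state of the exo meta path.

Now the two exo paths. Here the barrier in electronic energy above the separated molecules at ωB97M-V/def2-TZVP//B3LYP-D3(BJ)/def2-SVP in the gas phase of the exo meta path and that of the exo para path lie 0.3 kcal/mol apart, which counts as about the same. The exo para path and the exo meta path lie too close to name a winner. Turning to the endo meta path, the barrier in electronic energy above the separated molecules at ωB97M-V/def2-TZVP//B3LYP-D3(BJ)/def2-SVP in the gas phase of the endo meta path and that of the exo para path lie 0.9 kcal/mol apart, which counts as about the same. For the endo para path, the barrier in electronic energy above the separated molecules at ωB97M-V/def2-TZVP//B3LYP-D3(BJ)/def2-SVP in the gas phase of the endo para path lies 2.1 kcal/mol above that of the exo para path. The series as a whole spans a range of 2.1 kcal/mol between the lowest and the highest value of the barrier in electronic energy above the separated molecules at ωB97M-V/def2-TZVP//B3LYP-D3(BJ)/def2-SVP in the gas phase in the series.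

The products can be set beside one another as well. The endo meta product `COC(OC)[C@@H]1[C@H]2C[C@H](C=C2Cl)N1C` comes with a reaction energy on the endo meta path of -21.6 kcal/mol in electronic energy between the separate, relaxed molecules of the two sides at ωB97M-V/def2-TZVP//B3LYP-D3(BJ)/def2-SVP in the gas phase. The endo para product `COC(OC)[C@H]1[C@H]2C=C(Cl)[C@H](C2)N1C` comes with a reaction energy on the endo para path of -20.9 kcal/mol in electronic energy between the separate, relaxed molecules of the two sides at ωB97M-V/def2-TZVP//B3LYP-D3(BJ)/def2-SVP in the gas phase. The exo para product `COC(OC)[C@H]1[C@@H]2C=C(Cl)[C@@H](C2)N1C` comes with a reaction energy on the exo para path of -22.9 kcal/mol in electronic energy between the separate, relaxed molecules of the two sides at ωB97M-V/def2-TZVP//B3LYP-D3(BJ)/def2-SVP in the gas phase. The exo meta product `COC(OC)[C@H]1[C@H]2C[C@H](C=C2Cl)N1C` comes with a reaction energy on the exo meta path of -22.4 kcal/mol in electronic energy between the separate, relaxed molecules of the two sides at ωB97M-V/def2-TZVP//B3LYP-D3(BJ)/def2-SVP in the gas phase.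

For comparison, the endo meta path has a barrier of 17.2 kcal/mol in electronic energy above the separated molecules at B3LYP-D3(BJ)/def2-SVP in the gas phase on the endo meta path. The endo para path has a barrier of 19.2 kcal/mol in electronic energy above the separated molecules at B3LYP-D3(BJ)/def2-SVP in the gas phase on the endo para path. The exo para path has a barrier of 16.5 kcal/mol in electronic energy above the separated molecules at B3LYP-D3(BJ)/def2-SVP in the gas phase on the exo para path. The exo meta path has a barrier of 16.1 kcal/mol in electronic energy above the separated molecules at B3LYP-D3(BJ)/def2-SVP in the gas phase on the exo meta path.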